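I start with what is drawn. The diene is `[cH:5]1[cH:6][cH:9]o[cH:7]1`, a ring of five atoms with one oxygen. That oxygen is bonded to both C9 and C7, and C6 and C5 lie between them on the carbon side. The partner is `[CH2:2]=[C:8](C)C=O`. Its C2 is a bare methylene end. Its C8 bears a methyl group and an aldehyde group.

Now the bonds. C9-C2 forms. C7-C8 forms. C9-C6 drops to a single bond, and so does C5-C7. C2-C8 drops to a single bond. C6-C5 rises to a double bond. The product is `C[C@:8]1(C=O)[CH2:2][C@@H:9]2[CH:6]=[CH:5][C@H:7]1O2`, with the oxygen as a bridge and C8 as a carbon with four carbon neighbours. At the saddle point the reacting atoms make a ring of six atoms, in the exo shape, with the aldehyde's carbonyl group s-cis to the reacting C2-C8 double bond.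

How high, and how far down? The forecaster reasoned that the five-membered ring must give up its cyclic stabilisation to react. The barrier should therefore lie above that of an open-chain diene with the same partner. The forecaster thought that the aldehyde group helps the addition, but that the methyl group on C8 takes part of that help back. The energy released was expected to be limited, since the forecaster judged that the gain from the new bonds is partly offset by the lost stabilisation and by the bridged skeleton.

I need a convention: what follows is electronic energy at ωB97M-V/def2-TZVP on geometries from B3LYP-D3(BJ)/def2-SVP in the gas phase wherever nothing else is named, with each barrier counted from the separated molecules. For this saddle point I get a barrier in electronic energy above the separated molecules at ωB97M-V/def2-TZVP//B3LYP-D3(BJ)/def2-SVP in the gas phase that comes to 22.5 kcal/mol. The blind forecast of 21.5 kcal/mol for the barrier in electronic energy above the separated molecules at ωB97M-V/def2-TZVP//B3LYP-D3(BJ)/def2-SVP in the gas phase lies 1.0 kcal/mol under the calculated value and counts as a hit. On the energy of the whole step, the blind forecast of -10.0 kcal/mol for the reaction energy in electronic energy between the separate, relaxed molecules of the two sides at ωB97M-V/def2-TZVP//B3LYP-D3(BJ)/def2-SVP in the gas phase lies 0.1 kcal/mol under the calculated value and counts as a hit.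

Now I change the kind of energy, one move at a time. Going from electronic energy to electronic energy with zero-point energy at B3LYP-D3(BJ)/def2-SVP in the gas phase raises the barrier, counted from the separated molecules, by 1.4 kcal/mol. Next, going from electronic energy to enthalpy at B3LYP-D3(BJ)/def2-SVP in the gas phase moves the barrier, counted from the separated molecules, by 0.6 kcal/mol, which counts as about the same. With the free energy, going from electronic energy to free energy (harmonic, 1 atm) at B3LYP-D3(BJ)/def2-SVP in the gas phase raises the barrier, counted from the separated molecules, by 14.2 kcal/mol.

The low modes after Grimme work like this: each vibration's entropy is placed between that of a harmonic oscillator and that of a free rotor, closer to the rotor the softer the vibration, while zero-point energy and enthalpy stay harmonic. Treated that way, the step has a barrier in free energy (low modes after Grimme, 1 atm) above the separated molecules at ωB97M-V/def2-TZVP//B3LYP-D3(BJ)/def2-SVP in the gas phase that comes to 36.9 kcal/mol.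

Then the standard state, which leaves me with a barrier in free energy (harmonic, 1 M) above the separated molecules at ωB97M-V/def2-TZVP//B3LYP-D3(BJ)/def2-SVP in the gas phase that comes to 34.9 kcal/mol.

Finally I keep the geometries and swap the level: the barrier in electronic energy above the separated molecules in the gas phase, always with the saddle point and the minima on both sides as optimised at B3LYP-D3(BJ)/def2-SVP, comes to 17.4 kcal/mol at B3LYP-D3(BJ)/def2-SVP, 22.2 kcal/mol at M06-2X/def2-TZVP, 20.1 kcal/mol at ωB97X-D/def2-SVP and 22.5 kcal/mol at ωB97M-V/def2-TZVP.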